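`C1CC1[C:1]([O:7][CH2:5][CH:2]=[CH2:8])=[CH2:3]`

What changes in this rearrangement when the cyclopropyl group on C1 is swapped for an ethoxy group?

Start with the drawings. The cyclopropyl member is `C1CC1[C:1]([O:7][CH2:5][CH:2]=[CH2:8])=[CH2:3]` and the ethoxy member is `CCO[C:1]([O:7][CH2:5][CH:2]=[CH2:8])=[CH2:3]`. In each, C1 carries the varied group, a double bond to C3 and a single bond to O7. O7 is joined to C5, C5 to C2, and C2 carries a double bond to C8. The new bond C3-C8 forms and O7-C5 breaks, through a boat-shaped ring of six atoms at the transition state. C1-O7 rises to a double bond and C3-C1 drops to a single bond. At the other end, C5-C2 rises to a double bond and C2-C8 drops to a single bond. The varied group sits on C1, an atom that neither gains nor loses a neighbour, right next to C3 and O7.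

The forecaster reasoned that C1 would take on a positive, carbonyl-like character as O7 pulled electron density toward itself. It expected a group on C1 that can push electrons to stabilise the transition state. The forecaster judged that the ethoxy lone pair would do this strongly, and it thought that cyclopropyl would be a weaker donor through its bent ring bonds. The forecaster concluded that the ethoxy member would have the lower barrier, and it also guessed the size of the gap.

What follows is electronic energy at ωB97M-V/def2-TZVP on geometries from B3LYP-D3(BJ)/def2-SVP in the gas phase wherever nothing else is named, with each barrier counted from the reactant at its lowest located minimum. Now the order of the two members. The blind forecast that the ethoxy member would have the lower barrier holds: the barrier in electronic energy above the reactant at its lowest located minimum at ωB97M-V/def2-TZVP//B3LYP-D3(BJ)/def2-SVP in the gas phase for the ethoxy member, 27.6 kcal/mol, is lower than that for the cyclopropyl member, 33.7 kcal/mol. On the size of the difference, the blind forecast of 3.0 kcal/mol for the gap by which the ethoxy member would lie below the other, both barriers taken in electronic energy above the reactant at its lowest located minimum at ωB97M-V/def2-TZVP//B3LYP-D3(BJ)/def2-SVP in the gas phase, came out 3.1 kcal/mol too small. Going from one group to the other on C1, the barrier in electronic energy above the reactant at its lowest located minimum at ωB97M-V/def2-TZVP//B3LYP-D3(BJ)/def2-SVP in the gas phase of the ethoxy member lies 6.1 kcal/mol below that of the cyclopropyl member.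

Now to each member's transition state, one bond at a time. By bond order is meant the Wiberg bond order in the IAO basis, by charge the IAO charge, at B3LYP-D3(BJ)/def2-SVP. Start at C3, where C3-C8 forms. C3-C8 at the transition state of the cyclopropyl member, 2.42 Å, is shorter than that bond at the transition state of the ethoxy member, 2.54 Å. At the other end of the ring, O7-C5 breaks. O7-C5 at the transition state of the cyclopropyl member, 1.93 Å, is longer than that bond at the transition state of the ethoxy member, 1.88 Å.

How evenly do the two bonds change within each member? At the transition state of the cyclopropyl member, C3-C8 is less advanced than O7-C5, and at the transition state of the ethoxy member, C3-C8 is less advanced than O7-C5. And where along the reaction does each saddle point sit? The transition state of the cyclopropyl member is central, while the transition state of the ethoxy member is early.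

Next, the reacting atoms themselves. The charge on C3 at the transition state of the cyclopropyl member, -0.34 e, is more positive than that at the transition state of the ethoxy member, -0.38 e. For the remaining atoms of the ring, the two members are about the same in the charge on O7, the charge on C5 and the charge on C8, all at the transition state.

The step ends at `C=CCCC(=O)C1CC1` and `C=CCCC(=O)OCC`. The reaction energy in electronic energy between the separate, relaxed molecules of the two sides at ωB97M-V/def2-TZVP//B3LYP-D3(BJ)/def2-SVP in the gas phase for the cyclopropyl member, -23.3 kcal/mol, is higher than that for the ethoxy member, -36.4 kcal/mol.

Does the C3-C8 distance at the transition state go along with the barrier here?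

In this pair the lower barrier in electronic energy above the reactant at its lowest located minimum at ωB97M-V/def2-TZVP//B3LYP-D3(BJ)/def2-SVP in the gas phase goes with the longer C3-C8 distance at the transition state.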